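Two reactions are compared, and the cyclopropyl member is drawn as `C1CC1[N+:4](=[CH2:5])[O-:2].C[C:6](C)=[CH:8]OC(F)(F)F>>C[C:6]1(C)[O:2][N:4](C2CC2)[CH2:5][C@@H:8]1OC(F)(F)F`. The nitrone `[CH2:5]=[N+:4]([O-:2])C1CC1` carries a cyclopropyl group on N4, while the nitrone `[CH2:5]=[N+:4]([O-:2])CC` of the ethyl member carries an ethyl group at that position. The alkene partner `C[C:6](C)=[CH:8]OC(F)(F)F` is common to both: C6 bears two methyl groups, and C8 bears a hydrogen and the trifluoromethoxy group. Two bonds form, C5-C8 and O2-C6, and in the drawn products C5-N4 and C8-C6 drop to single bonds. A five-membered ring closes that contains O2, N4, C5, C8 and C6. The varied group stands on N4. This atom gains no bond of its own, yet it is joined directly to C5 and O2, both of which do.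

The forecaster reasoned that ethyl would donate through induction. It thought that cyclopropyl would donate more strongly by conjugation. The forecaster assumed that the nitrone would be the acceptor toward the electron-rich enol ether, so a stronger donor on nitrogen should weaken the favourable overlap and raise the barrier. The forecaster expected the ethyl member to have the lower barrier. It reasoned that the nitrogen substituent would stand remote from both forming bonds, and it expected a small gap.

Unless something else is named, barriers are counted from the separated molecules and given in electronic energy, in the gas phase, at ωB97M-V/def2-TZVP//B3LYP-D3(BJ)/def2-SVP. The blind forecast that the ethyl member would have the lower barrier holds: the barrier in electronic energy above the separated molecules at ωB97M-V/def2-TZVP//B3LYP-D3(BJ)/def2-SVP in the gas phase for the ethyl member, 13.0 kcal/mol, is lower than that for the cyclopropyl member, 16.3 kcal/mol. The barrier in electronic energy above the separated molecules at ωB97M-V/def2-TZVP//B3LYP-D3(BJ)/def2-SVP in the gas phase of the cyclopropyl member lies 3.3 kcal/mol above that of the ethyl member. On the size of that difference, the blind forecast of 0.8 kcal/mol for the gap by which the ethyl member would lie below the other, both barriers taken in electronic energy above the separated molecules at ωB97M-V/def2-TZVP//B3LYP-D3(BJ)/def2-SVP in the gas phase, came out 2.5 kcal/mol too small.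

Both transition states are endo, with the five reacting atoms in a ring. The group on N4 has C5 and O2 as neighbours, and the bonds growing at those atoms are the ones to ask about. By bond order is meant the Wiberg bond order in the IAO basis, at B3LYP-D3(BJ)/def2-SVP. How far have C5-C8 and O2-C6 come in the two members, and how evenly? The two members are about the same in the mean share of their change in bond order that the two forming bonds have made, the share of its change in bond order that C5-C8 has made, the share of its change in bond order that O2-C6 has made and the synchronicity, all at the transition state. Where on the path do the two saddle points stand? The transition state is early in both members.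

The step ends in the products `C[C:6]1(C)[O:2][N:4](C2CC2)[CH2:5][C@@H:8]1OC(F)(F)F` and `CC[N:4]1[CH2:5][C@H:8](OC(F)(F)F)[C:6](C)(C)[O:2]1`, each with O2 and N4 bonded in the new ring. The reaction energy in electronic energy between the separate, relaxed molecules of the two sides at ωB97M-V/def2-TZVP//B3LYP-D3(BJ)/def2-SVP in the gas phase for the cyclopropyl member, -36.5 kcal/mol, is lower than that for the ethyl member, -35.1 kcal/mol. Finally, the barrier in electronic energy above the separated molecules at B3LYP-D3(BJ)/def2-SVP in the gas phase for the ethyl member, 7.9 kcal/mol, is lower than that for the cyclopropyl member, 10.7 kcal/mol.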